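`C[C:4]1(C)[O:8][CH:9]=[C:1]1F>>C[C:4](C)=[C:1](F)[CH:9]=[O:8]`

`C[C:4]1(C)[O:8][CH:9]=[C:1]1C(=O)C(F)(F)F>>C[C:4](C)=[C:1](C(=O)C(F)(F)F)[CH:9]=[O:8]`

As drawn, from left to right, either reaction is a four-electron ring opening of a 2H-oxete.

The single change between the two structures is the group on C1: a fluorine atom in the fluoro member, and in the trifluoroacetyl member a trifluoroacetyl group, bound to C1 through its carbonyl carbon. The rest of the two reactants is the same. Each is a four-membered ring of C4, O8, C9 and C1. C4 is a saturated carbon bearing two methyl groups, C9 bears one hydrogen, and a double bond joins C9 to C1. In both members the O8-C4 bond breaks, and no new bond forms between separate atoms. The O8-C9 bond rises to a double bond, the C1-C4 bond rises to a double bond, and the C9-C1 bond drops to a single bond. The changed group stands on C1, which is neither end of the breaking bond: C1 is the direct neighbour of C4, and it is an end of both C1-C4 and C9-C1. The products are open-chain aldehydes, with O8 and C9 forming the aldehyde group on C1 and the two methyl groups on C4 at the end of the chain. The fluoro member's product carries fluorine on C1; the trifluoroacetyl member's product carries the trifluoroacetyl group there, a ketone carbonyl beside the aldehyde.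

Each structure is the one optimised at B3LYP-D3(BJ)/def2-SVP, whatever the level of its energy; all barriers here are electronic energies in the gas phase; gaps of 1.0 kcal/mol or less are left uncalled; a barrier means, for both members, the height above the reactant at its lowest located minimum.

The barriers at B3LYP/def2-SVP are 26.2 kcal/mol for the fluoro member and 20.0 kcal/mol for the trifluoroacetyl member; between the two lies a gap of 6.2 kcal/mol, the trifluoroacetyl member being the lower.

At B3LYP-D3(BJ)/def2-SVP, the fluoro member has a barrier of 25.7 kcal/mol and the trifluoroacetyl member one of 18.9 kcal/mol: the two lie 6.8 kcal/mol apart, and the trifluoroacetyl member has the lower barrier.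

The barriers move by -0.5 kcal/mol for the fluoro member and by -1.1 kcal/mol for the trifluoroacetyl member between B3LYP/def2-SVP and B3LYP-D3(BJ)/def2-SVP; the trifluoroacetyl member's barrier less the fluoro member's makes a gap of -6.2 kcal/mol before the change and of -6.8 kcal/mol after, a move of 0.6 kcal/mol.

Taking the counted pairs of the class together, 368 pairs of 264 reactions, the sizes of the moves have these medians: 0.5 kcal/mol for a barrier, 0.2 kcal/mol for a gap; for eight of ten gaps the move is 0.4 kcal/mol or less; 294 of the pairs have a gap that is called at B3LYP/def2-SVP: at B3LYP-D3(BJ)/def2-SVP the order is kept in 290 of these, turned round in none and too close to call in 4; the count holds this pair too.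

As for a further pair of this class, carry the gap over from B3LYP/def2-SVP to B3LYP-D3(BJ)/def2-SVP unchanged and allow 0.4 kcal/mol, which covers eight cases of ten; the barriers themselves move at least twice as far: 0.5 kcal/mol in the median against 0.2 kcal/mol; what is counted is how the change of level carries through a pair, not the error of either level.

This pair's own move of the gap, 0.6 kcal/mol, lies beyond the 0.4 kcal/mol of eight in ten; the trifluoroacetyl member has the lower barrier at B3LYP/def2-SVP and at B3LYP-D3(BJ)/def2-SVP alike: the order holds.

How often such an estimate holds was counted on some computed cases of the class; for further cases it may hold less often.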